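`CO[C:8]1=[CH:5][CH:6]=[CH:7]C1.O=C[C:9](Cl)=[CH2:2]`

Six atoms make up the ring in which the bonds change at the saddle point: C8, C5, C6 and C7 of the diene `CO[C:8]1=[CH:5][CH:6]=[CH:7]C1`, and C9 and C2 of its partner `[CH2:2]=[C:9](Cl)C=O`. What has to happen is read off the drawn structures. C8-C2 forms and C7-C9 forms. C8-C5 drops to a single bond, and so does C6-C7; C5-C6 rises to a double bond; C2-C9 drops to a single bond. C8 bears the methoxy group, and C9 bears both the chlorine and the aldehyde group. The product is the bicycle `CO[C@]12C=C[C@H](C1)[C@](Cl)(C=O)C2`. The saddle point is the exo one, with the partner s-cis.

What must be known before any energy is quoted? Where the geometries come from. The saddle point and the minima on both sides were optimised at B3LYP-D3(BJ)/def2-SVP in the gas phase; each other level named below is a single point on those geometries. One convention is needed as well: what follows is electronic energy at B3LYP-D3(BJ)/def2-SVP in the gas phase wherever nothing else is named, with each barrier counted from the separated molecules.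

How high is the barrier, and how does the number depend on the level that is asked? For the geometry's own level the calculation finds a barrier of 5.8 kcal/mol in electronic energy above the separated molecules at B3LYP-D3(BJ)/def2-SVP in the gas phase. With the dispersion term left off, the result is a barrier of 16.7 kcal/mol in electronic energy above the separated molecules at B3LYP/def2-SVP//B3LYP-D3(BJ)/def2-SVP in the gas phase. The third level yields a barrier of 11.7 kcal/mol in electronic energy above the separated molecules at ωB97X-D/6-311+G(d,p)//B3LYP-D3(BJ)/def2-SVP in the gas phase.

What does each level say of the energy of reaction? In the same order, the computed values are a reaction energy in electronic energy between the separate, relaxed molecules of the two sides at B3LYP-D3(BJ)/def2-SVP in the gas phase that comes to -24.8 kcal/mol. Next comes a reaction energy in electronic energy between the separate, relaxed molecules of the two sides at B3LYP/def2-SVP//B3LYP-D3(BJ)/def2-SVP in the gas phase that comes to -14.5 kcal/mol. Then there is a reaction energy in electronic energy between the separate, relaxed molecules of the two sides at ωB97X-D/6-311+G(d,p)//B3LYP-D3(BJ)/def2-SVP in the gas phase that comes to -28.1 kcal/mol.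

What remains to be asked is the size and the direction of each shift against the geometry's own level. For the dispersion term, at B3LYP-D3(BJ)/def2-SVP, in electronic energy, the D3(BJ) dispersion term lowers the barrier, counted from the separated molecules, by 10.8 kcal/mol. For the third level, in electronic energy in the gas phase, the change from B3LYP-D3(BJ)/def2-SVP to ωB97X-D/6-311+G(d,p)//B3LYP-D3(BJ)/def2-SVP raises the barrier, counted from the separated molecules, by 5.8 kcal/mol.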